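Look first at what sits around the reacting atoms in `COc1ccc(C(=O)[C:7]([C@H](OC(C)=O)c2ccccc2[N+](=O)[O-])=[CH2:2])c(OC)c1.C[C:6](C)C>>COc1ccc(C(=O)[C:7]([C@H](OC(C)=O)c2ccccc2[N+](=O)[O-])[CH2:2][C:6](C)(C)C)c(OC)c1`. C2 is a bare methylene carbon. Its neighbour C7 carries the dimethoxyaryl ketone and a carbon bearing an acetoxy group and a nitrophenyl ring. C6 is the central carbon of the tert-butyl radical, with its three methyl groups. One bond forms, C2-C6, and C2-C7 becomes a single bond. In the product, C7 carries the radical.

In kind, the step is an addition of a carbon radical at the unsubstituted end of an alkene that bears a carbonyl group.

The forecaster reasoned that the three methyl groups make this radical strongly nucleophilic. It reasoned that the conjugated carbonyl group activates the alkene, and that polar charge transfer should lower the barrier. The forecaster expected the dimethoxyaryl ring to offset this in part. It argued that the entropy penalty of bringing the partners together would largely drop out, while the binding between them would add to the climb. The forecaster expected a clearly exothermic step, with the new radical stabilised by the adjacent ketone. It expected an early transition state with a long forming bond.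

Now the transition state. The computed structure shows C2-C6 of length 2.38 Å at the saddle and C2-C7 at 1.36 Å at the transition state. The forecast of 2.35 Å for C2-C6 proved 0.03 Å too short. The alkene bond appears as C2-C7 at 1.33 Å in the path's first minimum and C2-C7 at 1.49 Å in the path's last minimum, and the bond to the tert-butyl carbon measures C2-C6 at 1.57 Å at the end of the path.

How high is the step? Barriers count from the complex of the two partners, as gas-phase free energy (low modes after Grimme, at 298 K and 1 atm). The neural network potential OrbMol v2 gave both geometries and energies. The calculation assigns the step a barrier of 5.2 kcal/mol. As to that height, the blind forecast of 7.0 kcal/mol for the barrier came out 1.8 kcal/mol too high. The step closes with a reaction energy of -19.7 kcal/mol, between the minima at either end. Just one starting arrangement and conformer of the partners was followed. The potential imitates ωB97M-V in def2-TZVPD.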